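The forecaster thought at once of a formyl group that would hop across a three-atom chain. I follow that thought before I look at anything else.

I start with what is drawn. The reactant is `C/[C:8](=[N:7]\O)[C@H:2](N)[CH:3]=O`. C2 carries an amino group, a hydrogen, the aldehyde carbon C3 and the oxime carbon C8. C8 carries a methyl group and a double bond to N7. N7 carries a hydroxyl group. The product is `C/[C:8]([N:7](O)[CH:3]=O)=[CH:2]\N`. There C3 sits on N7. I commit to the bookkeeping. C3-N7 forms. C2-C3 breaks. C2-C8 rises to a double bond. C8-N7 drops to a single bond. The atoms C2, C3, N7 and C8 are the ones that matter.

Now the forecast. The forecaster reasoned that the lone pair on N7 would reach for C3. It reasoned that the carbonyl group of the migrating carbon could take up electron density while the new bond starts. The forecaster thought the amino group on C2 would help that carbon to cope with the electrons of the breaking bond. Even so, the forecaster expected a four-centre transfer with no acid or base at hand to be costly, so the barrier should lie above ordinary pericyclic values. The forecaster pictured both partial bonds as stretched and roughly balanced at the transition state. The forming bond should be somewhat the shorter of the two, yet it was expected to remain unlike a normal single bond. The forecaster argued that bond making and bond breaking would run synchronously, and that the two pi systems would be midway in their reorganisation. The forecaster concluded that the transition state would be central.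

That is the forecast. I turn to the computed saddle point. The reacting atoms form a ring of four atoms there, and the structure has a single imaginary frequency of 531i cm-1. I ask what moves in that mode. Of the stretching of the two forming and breaking bonds in the imaginary mode, C2-C3 makes up 87%.

Geometry next, one bond at a time. I take the new bond. The optimised saddle point has a C3-N7 distance of 1.55 Å at the transition state. The forecast of 1.95 Å for C3-N7 came out 0.40 Å too long. For scale, the calculation finds a C3-N7 distance of 1.37 Å at the product end of the path.

Now the bond that goes. It starts from a C2-C3 distance of 1.53 Å at the reactant end of the path. At the top I find a C2-C3 distance of 2.00 Å at the transition state. On this length, the forecast of 2.05 Å for C2-C3 came out 0.05 Å too long, which counts as a hit.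

How high is the climb? I fix the convention once: unless something else is named, an energy here is an electronic energy at ωB97M-V/def2-TZVP on geometries from B3LYP-D3(BJ)/def2-SVP in the gas phase, and a barrier is counted from the minimum at the reactant end of the path. I check the spread over methods. With the saddle point and the minima on both sides kept as optimised at B3LYP-D3(BJ)/def2-SVP, the barrier in electronic energy above the minimum at the reactant end of the path in the gas phase comes to 50.0 kcal/mol at B3LYP-D3(BJ)/def2-SVP, 53.9 kcal/mol at M06-2X/def2-TZVP and 54.2 kcal/mol at ωB97M-V/def2-TZVP. The number to judge is a 54.2 kcal/mol barrier in electronic energy above the minimum at the reactant end of the path at ωB97M-V/def2-TZVP//B3LYP-D3(BJ)/def2-SVP in the gas phase. The blind forecast of 42.0 kcal/mol for the barrier in electronic energy above the minimum at the reactant end of the path at ωB97M-V/def2-TZVP//B3LYP-D3(BJ)/def2-SVP in the gas phase came out 12.2 kcal/mol too low. The two ends of the path are separated by a 3.2 kcal/mol reaction energy in electronic energy between the minima at the two ends of the path at ωB97M-V/def2-TZVP//B3LYP-D3(BJ)/def2-SVP in the gas phase.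

Then the electrons. One more convention: charges are IAO charges and bond orders are Wiberg bond orders in the IAO basis, at B3LYP-D3(BJ)/def2-SVP. The nitrogen is the atom I watch. I see N7 with a charge of -0.14 e at the reactant end of the path and then N7 with a charge of 0.04 e at the transition state. The migrating carbon goes from C3 with a charge of 0.25 e at the reactant end of the path to C3 with a charge of 0.22 e at the transition state.

How far have the bonds come? C3-N7 stands at 66% of its change in bond order. C2-C3 stands at 55% of its change in bond order. I add the average: the two forming and breaking bonds have made 60% of their change in bond order on average. The chain underneath shows C2-C8 with a bond order of 1.19 and C8-N7 with a bond order of 1.47. The calculation also returns a synchronicity of 0.91 at the transition state, and along the path the bonds change in one stage.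

One question is left, the place of the saddle point on the path. The blind forecast that the transition state would be central does not hold: this is a late transition state.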